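`Cl[C:11]1=[CH:5][CH2:3][CH2:9][CH:10]=[CH:1]1.N#C/[CH:6]=[CH:7]/C#N`

With H3-C6 and H9-C7 to be made and H3-C3 and C9-H9 to be broken in `Cl[C:11]1=[CH:5][CH2:3][CH2:9][CH:10]=[CH:1]1.N#C/[CH:6]=[CH:7]/C#N>>Cl[c:11]1[cH:5][cH:3][cH:9][cH:10][cH:1]1.N#C[CH2:6][CH2:7]C#N`, what happens at these atoms, and what barrier does the step carry?

As drawn, from left to right, this step is a transfer of two hydrogens from a dihydroarene to an alkene, drawn as one step.

The dihydroarene is a six-membered carbon ring with the ring atoms C11, C5, C3, C9, C10 and C1 in that order. It has two drawn double bonds, C11-C5 and C10-C1, joined through the single bond C1-C11. C3 and C9 are neighbouring saturated ring carbons. Each bears two hydrogens, and one of each pair, H3 on C3 and H9 on C9, is transferred. The chlorine stands on C11, a ring carbon of the C11-C5 double bond, and its own bond to C11 stays as drawn. The alkene has C6 and C7 joined by a double bond, each bearing one hydrogen and one cyano group, and the two cyano groups stand trans across C6-C7 as drawn.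

H3 passes from C3 to C6, and H9 passes from C9 to C7. C6-C7 drops to a single bond. In the ring, C3-C9, C3-C5, C9-C10 and C1-C11 gain double-bond character, and C10-C1 and C11-C5 give up double-bond character. The new ring is the benzene ring of chlorobenzene, with chlorine on C11 and a single hydrogen on each of C3 and C9. The other product is succinonitrile, in which C6 and C7 each bear two hydrogens and a cyano group.

On geometries from B3LYP-D3(BJ)/def2-SVP throughout: electronic energies in the gas phase, with barriers from the separated molecules. This step's barrier reads 29.2 kcal/mol at M06-2X/def2-TZVP and 30.5 kcal/mol at ωB97M-V/def2-TZVP, a move by +1.3 kcal/mol. Eight of ten of the 32 steps of its class computed alike show a move between +0.9 kcal/mol and +1.7 kcal/mol, with a median of +1.3 kcal/mol: this step lies inside that span. What to allow for on a next step of this class computed alike: 0.4 kcal/mol around the barrier at M06-2X/def2-TZVP with the class's median added, as in eight of ten or more of these steps. For this step the sum is 30.5 kcal/mol and the barrier at ωB97M-V/def2-TZVP 30.5 kcal/mol: 0.0 kcal/mol apart, within the allowance; without the median added the miss is 1.3 kcal/mol; this step is itself among the 32 steps counted.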